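The question: which bonds of the step below change, between which atoms, and where does the step stand in its class?

In `O=C1C=CC(=O)[CH:6]=[C:2]1F.C[C:1](=[O:5])[O:3][OH:9]>>O=C1C=CC(=O)[C@H:6]2[C@:2]1(F)[O:9]2.C[C:1]([OH:5])=[O:3]`, the reacting carbons on the left are C2, which carries fluorine and a ring carbonyl carbon, and C6, which carries hydrogen and the other ring carbonyl carbon.

As drawn, from left to right, this step is an epoxidation of an alkene by a peracid (the Prilezhaev reaction).

The left side has a fluorobenzoquinone, a six-membered carbon ring with two carbonyl groups and two carbon-carbon double bonds, beside peracetic acid. In the peracid, C1 carries a methyl group, the carbonyl oxygen O5 and O3, and O3 is bonded to O9, which carries H9. The right side has the epoxide of that quinone, a three-membered ring fused to the six-membered one, beside acetic acid. On the product side, C2-O9 forms and C6-O9 forms, which places O9 on both reacting carbons, while C2-C6 drops to a single bond. O9-O3 breaks, and O9-H9 breaks as H9 passes to O5, where H9-O5 forms. C1-O5 drops to a single bond and O3-C1 rises to a double bond. In the acid on the right, O3 is the carbonyl oxygen and O5 the hydroxyl oxygen.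

The energies are electronic, in the gas phase; each reaction energy is taken between the separate, relaxed molecules of the two sides; only the level of the energy changes: the geometries are those of B3LYP-D3(BJ)/def2-SVP.

The reaction energy of this step is -42.9 kcal/mol at B3LYP-D3(BJ)/def2-SVP, -39.8 kcal/mol at B3LYP-D3(BJ)/def2-TZVP; the shift is +3.1 kcal/mol.

In this class, with 503 steps counted, the shift has a median of +2.8 kcal/mol, eight of ten from +2.3 kcal/mol to +3.4 kcal/mol; this step, one of those counted, lies inside that span.

As to a further step of the class, add 2.8 kcal/mol to the value at B3LYP-D3(BJ)/def2-SVP, and the result estimates its reaction energy at B3LYP-D3(BJ)/def2-TZVP, allowing 0.6 kcal/mol, as far as that span reaches from the median; such a margin covers the move from one level to the other and says nothing of the error left at the second.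

On this step: -42.9 kcal/mol plus 2.8 kcal/mol gives -40.1 kcal/mol; the calculation at B3LYP-D3(BJ)/def2-TZVP has -39.8 kcal/mol, 0.3 kcal/mol away, inside the margin.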